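`COC(=O)C[S:4][O:1][CH2:8][C:3]#[C:9]C(=O)OC`

A methyl ester group sits on C9, at one end of the triple bond, and a second methyl ester group sits one carbon away from sulfur S4, in the reaction `COC(=O)C[S:4][O:1][CH2:8][C:3]#[C:9]C(=O)OC>>COC(=O)C[S@:4]([C:9](C(=O)OC)=[C:3]=[CH2:8])=[O:1]`. As drawn, from left to right, this step is a [2,3]-sigmatropic rearrangement of a propargylic sulfenate to an allenyl sulfoxide.

In the reactant, the atoms S4, O1, C8, C3 and C9 form an open chain. Sulfur S4 has two neighbours: O1 and the methylene carbon that bears the second ester group. O1 links S4 to C8, a methylene carbon with two hydrogens. C8 is bonded to C3, the inner carbon of the triple bond, and C3 has only C8 and C9 as neighbours. C9 has C3 and its ester group. S4 and C9 stand four bonds apart along the chain, with no bond between them.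

One bond forms and one breaks. C9-S4 is the new bond, joining sulfur to the carbon that bears the ester group. C8-O1 breaks, and O1 is then bound to S4 alone. O1-S4 rises to a double bond. C3-C8 rises to a double bond. C9-C3 drops from a triple to a double bond. At the saddle point, the five reacting atoms S4, O1, C8, C3 and C9 form a ring of five atoms.

The product is new in two places. Its allene unit runs from C9 through C3 to C8, which is now a terminal methylene group. Its sulfoxide sulfur S4 bears O1, C9 and the original side chain with its ester group, and S4 is drawn with a defined configuration.

Both barriers count from the reactant at its lowest located minimum, at B3LYP-D3(BJ)/def2-SVP in the gas phase, with geometries and harmonic frequencies of that level; in this class one molecule passes through the saddle point. Vibrations keep half a quantum each even at absolute zero: the zero-point energy; its change on the way to the saddle point goes into the barrier. A correction of -1.4 kcal/mol leads from 15.8 kcal/mol in electronic energy to 14.4 kcal/mol with zero-point energy. Four in five of 66 counted reactions of the class show a correction from -1.8 kcal/mol to -1.3 kcal/mol, median -1.5 kcal/mol. What to try on a further reaction of the class: take off 1.5 kcal/mol, allow a margin of 0.3 kcal/mol; at least four cases in five stayed inside that. Here: 15.8 kcal/mol less 1.5 kcal/mol leaves 14.3 kcal/mol, against 14.4 kcal/mol computed: 0.1 kcal/mol apart, inside the margin.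

How often such an estimate holds was counted on some computed cases of the class; for further cases it may hold less often.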